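Let us begin with what the forecaster had on the board: the structures, the bonds that change, the level and the medium, and none of the numbers of the calculation. We write the step out: `CC[c:2]1o[cH:8][cH:5][cH:1]1.FC[CH:3]=[O:6]>>CC[C@@:2]12O[C@@H:8]([CH:5]=[CH:1]1)[O:6][C@@H:3]2CF`. As drawn, from left to right, this step is a hetero-Diels-Alder reaction of a diene with a heterodienophile. Here partner A is `CC[c:2]1[cH:1][cH:5][cH:8]o1`, which bears C1, C2, C5 and C8, and partner B is `[O:6]=[CH:3]CF`, which bears C3 and O6.

Reading the drawing, we see C2, which carries the ethyl group, join the carbonyl carbon C3, and C8 join the carbonyl oxygen O6. Those are the two bonds that form, C2-C3 and C8-O6, and the ring oxygen ends up bridging C2 and C8. In the ring, C1-C5 rises to a double bond, C2-C1 drops to a single bond and C5-C8 drops to a single bond. C3-O6 drops to a single bond as well.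

Now we follow the forecaster. It reasoned that the ring would have to give up its aromatic stabilisation. It thought that a carbonyl group would be a reluctant partner with its strong, polarized pi bond. It judged that the fluoromethyl and ethyl groups would help only slightly. It assumed that tying two molecules into one tight ring would add an entropic penalty.

For the geometry, the forecaster reasoned that C2-C3 would be the more developed bond, since it would pair the nucleophilic ring carbon with the electrophilic carbonyl carbon. It expected C8-O6 to trail noticeably, with oxygen as the less electrophilic end of the carbonyl. The forecaster argued that the lost stabilisation and a product not strongly downhill would keep the transition state from being early. It concluded that the transition state would be central.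

Now we turn to the calculation. The path runs in one stage. The reacting atoms form a ring of six atoms, on an exo approach.

We take the carbon-carbon bond. The optimised structure has C2-C3 measuring 1.91 Å at the transition state, and the product has C2-C3 measuring 1.58 Å at the product end of the path. The blind forecast of 2.05 Å for C2-C3 at the transition state was 0.14 Å too long, which counts as a hit.

Then the bond to oxygen, where we read C8-O6 measuring 2.00 Å, and C8-O6 measuring 1.45 Å at the product end of the path. The blind forecast of 2.38 Å for C8-O6 at the transition state was 0.38 Å too long.

A word on our yardstick for the next question. By bond order is meant the Wiberg bond order in the IAO basis, by charge the IAO charge, at B3LYP-D3(BJ)/def2-SVP. At the saddle point we find C2-C3 with a bond order of 0.57 at the transition state and C8-O6 with a bond order of 0.37. Around the ring the computed structure has C1-C5 with a bond order of 1.63, C2-C1 with a bond order of 1.17 and C5-C8 with a bond order of 1.23. The carbonyl stands with C3-O6 with a bond order of 1.34. Between the partners, partner A has given up 0.31 e of charge at the transition state, and partner B has taken up 0.31 e of charge at the transition state.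

So how far along is the whole event? C2-C3 stands at 61% of its change in bond order at the transition state, and C8-O6 stands at 41% of its change in bond order. On average the two forming bonds stand at 51% of their change in bond order. The blind forecast that the transition state would be central holds: the saddle point is central.

That leaves the energies. Energies are given in free energy (low modes after Grimme, 1 atm) at ωB97M-V/def2-TZVP//B3LYP-D3(BJ)/def2-SVP in the gas phase and a barrier is counted from the separated molecules, unless something else is named. For the step as a whole we write down a reaction energy of 16.0 kcal/mol at ωB97M-V/def2-TZVP//B3LYP-D3(BJ)/def2-SVP in the gas phase, in free energy (low modes after Grimme, 1 atm), between the separate, relaxed molecules of the two sides.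

What does it cost to bring the partners into their saddle-point shapes? The electronic distortion energy of partner A at B3LYP-D3(BJ)/def2-SVP in the gas phase, 29.3 kcal/mol, is larger than that of partner B, 20.6 kcal/mol. Against this stands an electronic interaction energy of -31.0 kcal/mol between the two distorted partners at the transition state at B3LYP-D3(BJ)/def2-SVP in the gas phase. Next on the board comes a 19.0 kcal/mol barrier at B3LYP-D3(BJ)/def2-SVP in the gas phase, in electronic energy, above the separated molecules. Finally we write up a 37.8 kcal/mol barrier at ωB97M-V/def2-TZVP//B3LYP-D3(BJ)/def2-SVP in the gas phase, in free energy (low modes after Grimme, 1 atm), above the separated molecules. The blind forecast of 33.0 kcal/mol for the barrier in free energy (low modes after Grimme, 1 atm) above the separated molecules at ωB97M-V/def2-TZVP//B3LYP-D3(BJ)/def2-SVP in the gas phase was 4.8 kcal/mol too low.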